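The reactant `C[C:1](=[O:5])/[C:2](C)=[C:7](/C)[CH3:6]` is a ketone whose carbonyl carbon C1 is bonded to the alkene carbon C2. C2 bears a methyl group, and the other alkene carbon, C7, bears two methyl groups, one of them C6. The second member, `CCOC(=O)/[C:2]([C:1](C)=[O:5])=[C:7](\C)[CH3:6]`, has an ethoxycarbonyl group on C2 in place of that methyl group, and nothing else differs. Both react alike, drawn here for the methyl member: `C[C:1](=[O:5])/[C:2](C)=[C:7](/C)[CH3:6]>>C/[C:1]([OH:5])=[C:2](\C)[C:7](C)=[CH2:6]`. H6 moves from C6 to O5: H6-O5 forms and H6-C6 breaks. C6-C7 rises to a double bond, C2-C1 rises to a double bond, C7-C2 drops to a single bond and C1-O5 drops to a single bond. The products are the dienols `[CH2:6]=[C:7](C)/[C:2](C)=[C:1](/C)[OH:5]` and `[CH2:6]=[C:7](C)/[C:2](C(=O)OCC)=[C:1](/C)[OH:5]`. The group that varies sits on C2, which is bonded to neither C6 nor O5 and stands in the middle of the chain C6, C7, C2, C1, O5.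

The forecaster pictured the migrating hydrogen as partly positive at the transition state, with the complementary negative character on C6, O5 and C2. The forecaster reasoned that an ester on C2 could delocalize the charge at that atom, and it reasoned that a methyl group could not. The forecaster expected the ester product to be a push-pull enol that should pull the transition state down. The forecaster thought two carbonyl groups on C2 would raise the energy of the ester reactant and shrink the climb. The forecaster judged that a group one position removed from the bond-making atoms would shift the barrier by a limited gap. The forecaster concluded that the ethoxycarbonyl member would have the lower barrier.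

Unless something else is named, an energy here is an electronic energy at ωB97M-V/def2-TZVP on geometries from B3LYP-D3(BJ)/def2-SVP in the gas phase, and a barrier is counted from the minimum at the reactant end of the path. On the direction of the effect, the blind forecast that the ethoxycarbonyl member would have the lower barrier holds: the barrier in electronic energy above the minimum at the reactant end of the path at ωB97M-V/def2-TZVP//B3LYP-D3(BJ)/def2-SVP in the gas phase for the methyl member, 28.9 kcal/mol, is higher than that for the ethoxycarbonyl member, 26.8 kcal/mol. The blind forecast of 2.5 kcal/mol for the gap by which the ethoxycarbonyl member would lie below the other, both barriers taken in electronic energy above the minimum at the reactant end of the path at ωB97M-V/def2-TZVP//B3LYP-D3(BJ)/def2-SVP in the gas phase, came out 0.4 kcal/mol too large, which counts as a hit. In the calculation, the barrier in electronic energy above the minimum at the reactant end of the path at ωB97M-V/def2-TZVP//B3LYP-D3(BJ)/def2-SVP in the gas phase of the ethoxycarbonyl member lies 2.1 kcal/mol below that of the methyl member.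

The two saddle points come next, with H6 between C6 and O5 in each. For the forming bond, H6-O5 at the transition state of the methyl member, 1.23 Å, is shorter than that bond at the transition state of the ethoxycarbonyl member, 1.27 Å. For the breaking bond, H6-C6 at the transition state of the ethoxycarbonyl member, 1.35 Å, is shorter than that bond at the transition state of the methyl member, 1.39 Å. Progress along each bond is read from its bond order: bond orders are Wiberg bond orders in the IAO basis, at B3LYP-D3(BJ)/def2-SVP. H6-C6 and H6-O5 are about equally far along at the transition state of the methyl member. H6-C6 and H6-O5 are about equally far along at the transition state of the ethoxycarbonyl member. The two members are about the same in the share of its change in bond order that H6-O5 has made and the share of its change in bond order that H6-C6 has made, all at the transition state. On the position of the saddle point along the path, the transition state is central in both members. At the dienol end of the step, the reaction energy in electronic energy between the minima at the two ends of the path at ωB97M-V/def2-TZVP//B3LYP-D3(BJ)/def2-SVP in the gas phase for the methyl member, 9.1 kcal/mol, is higher than that for the ethoxycarbonyl member, 5.1 kcal/mol. The calculation also arrives at a barrier for the methyl member of 26.2 kcal/mol in electronic energy above the minimum at the reactant end of the path at B3LYP-D3(BJ)/def2-SVP in the gas phase. The other member comes to a barrier for the ethoxycarbonyl member of 22.2 kcal/mol in electronic energy above the minimum at the reactant end of the path at B3LYP-D3(BJ)/def2-SVP in the gas phase.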